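The bipyridine, the pyrrolidinone ring, the maleimide ring and the benzene ring that carries it all come through this step whole, and that is where we start at the whiteboard. We write the copper bipyridine complex and the bromophenyl maleimide as `CN1C(=O)C=C(c2ccc[c:1]([Br:2])c2)C1=O.[Cu:4]<-1([N:3]2CCCC2=O)<-[n]2c(cccc2)-c2cccc[n]12>>[Cu:4]<-1([N:3]2C(=O)CCC2)([c:1]2cc(ccc2)C2=CC(=O)N(C2=O)C)([Br:2])<-[n]2c(cccc2)-c2[n]1cccc2`. The step is the cleavage of an aryl-halogen bond at a neutral copper complex, an oxidative addition. In the starting complex Cu4 bears bipyridine and a deprotonated pyrrolidinone. Coordinates and energies were computed with a neural network potential named OrbMol v2. In the drawing Cu4-C1 and Cu4-Br2 form, and C1-Br2 breaks. At the start the two molecules lie together as a single complex. The aryl halide is not yet bound to Cu4 at the start, and its approach is part of the climb.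

The forecaster had the drawing, the kind of step, the method and a note on the starting form, but no number. The forecaster took Cu4 as an electron-rich centre, with the anionic nitrogen N3 pushing up the filled metal orbitals and the bipyridine tempering that push a little through its empty acceptor orbital. It read the maleimide group, meta to C1, as a withdrawer acting at a distance, one that lowered the carbon-bromine antibonding orbital and eased the climb somewhat. It still looked for a substantial barrier, for copper resisted the trivalent state and the carbon-bromine bond was strong, and it counted from a starting minimum already in dispersion contact. It pictured the product as a crowded copper species with weak bonds, and it took the step as clearly uphill. It reasoned that an uphill step meant a late saddle point, with Cu4-C1 almost formed and C1-Br2 well stretched as the bromide gained charge on its way to the metal.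

Now we turn to the calculation. All three points were computed with paired spins, as a singlet. OrbMol v2 aims to copy ωB97M-V/def2-TZVPD; a small network trained at that level on similar steps corrected the electronic energies. Zero-point energy is left out of the electronic energies. Counting starts at the first minimum, with gas-phase electronic energy, where nothing else is named. We read a climb of 32.8 kcal/mol in electronic energy to the saddle point. A single arrangement and conformer of the partners was followed, and a lower one may exist. Alongside it we write an activation barrier of 31.7 kcal/mol in free energy (298 K, one atmosphere, Grimme's treatment of low modes). The thermal terms were taken from the potential without the correction. The step ends 24.3 kcal/mol above its start in electronic energy. The free energy of the step at 298 K comes to 22.3 kcal/mol. The final form keeps a return barrier of 8.5 kcal/mol in electronic energy.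

We follow the ring carbon C1 first and the metal after it. C1-Br2 runs from 1.90 Å in the starting form to 2.25 Å at the top of the barrier and to 2.93 Å in the final form. Cu4-C1 is 2.04 Å at the top of the barrier and 1.90 Å in the final form. Cu4-Br2 moves from 2.37 Å at the top of the barrier to 2.31 Å in the final form. The angle C1-Cu4-Br2 is 61° at the top of the barrier and 88° in the final form. At the top of the barrier the angle N3-Cu4-C1 is 93°, in the final form 84°. Cu4-N3 goes from 1.96 Å at the top of the barrier to 1.88 Å in the final form.

Now the forecast meets the board, the energies first and the saddle-point distances after them. The guess of 28.0 kcal/mol for the barrier in electronic energy was 4.8 kcal/mol too low. The forecast of 12.0 kcal/mol for end minus start in electronic energy came out 12.3 kcal/mol too low. On Cu4-C1 at the transition state the forecaster named 1.98 Å, which is 0.06 Å too short. The guess of 2.28 Å for C1-Br2 at the saddle point came out 0.03 Å too long. One nitrogen of the chelating ligand is held only loosely by copper once this step has ended.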